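`O=[C:1]1[CH2:8][C@H:7](c2ccncc2)[O:4]1>>O=[C:1]=[O:4].c1cc([CH:7]=[CH2:8])ccn1`

`O=C(C(F)(F)F)[C@@H:7]1[CH2:8][C:1](=O)[O:4]1>>O=[C:1]=[O:4].O=C(C(F)(F)F)[CH:7]=[CH2:8]`

The pair shown is made of two reactions of a single class: from left to right as drawn, a loss of carbon dioxide from a beta-lactone ([2+2] cycloreversion to an alkene) each time.

In both the 4-pyridyl member and the trifluoroacetyl member, the left-hand side is a single molecule: a four-membered ring of C1, C8, C7 and O4, in which C1 also carries a doubly bonded oxygen outside the ring. The right-hand side of each is two molecules: carbon dioxide, which holds C1 and O4, and an alkene, which holds C7 and C8. The bonds that change are the same in both members. C8-C1 and C7-O4 break, and these two bonds are absent from the right-hand side. C8-C7 rises to a double bond, and O4-C1 rises to a double bond.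

The one group that is changed stands on C7, an atom whose bonds change. In the 4-pyridyl member it is a pyridine ring, joined to C7 through the ring carbon opposite its nitrogen, and the nitrogen lies further off. In the trifluoroacetyl member it is a carbonyl group joined to C7 through its carbon, and that carbon bears a trifluoromethyl group, with the fluorines further off. On the left-hand side, this group stands on a ring atom bonded to O4 and C8. On the right-hand side, it stands on the alkene carbon doubly bonded to C8.

Lower means more negative or less positive, and a lower member is named only where the two differ by more than 1.0 kcal/mol; the four numbers rest on the structures optimised at B3LYP-D3(BJ)/def2-SVP, on which the harmonic frequencies are computed at the same level; what is compared throughout is the reaction energy at B3LYP-D3(BJ)/def2-SVP in the gas phase; for both members the reaction energy is taken between the separate, relaxed molecules of the two sides, right-hand side less left-hand side; in the free energies the temperature is 298.15 K and each molecule is an ideal gas at 1 atm; one molecule ends as two in both reactions: translation and rotation are gained at the cost of vibration, a gain of entropy that the free energy counts and the electronic energy does not.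

In electronic energy, -11.8 kcal/mol is computed as the reaction energy of the 4-pyridyl member, -16.1 kcal/mol as that of the trifluoroacetyl member; the two differ by 4.3 kcal/mol, with the trifluoroacetyl member the lower.

Taken in free energy, the reaction energy is -25.2 kcal/mol in the 4-pyridyl member's case and -29.3 kcal/mol in the trifluoroacetyl member's; the trifluoroacetyl member's reaction energy is the lower of the two, by 4.1 kcal/mol.

The difference, the trifluoroacetyl member's reaction energy less the 4-pyridyl member's, is itself a reaction energy: that of a formal exchange, the trifluoroacetyl member's reaction run forwards and the 4-pyridyl member's run backwards.

The 4-pyridyl member's reaction energy shifts by -13.4 kcal/mol between electronic energy and free energy; the trifluoroacetyl member's shifts by -13.2 kcal/mol; the difference reads -4.3 kcal/mol in electronic energy and -4.1 kcal/mol in free energy and so changes by 0.2 kcal/mol.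

For this class the count runs over 196 pairs, which draw on 106 reactions: the median shift of a reaction energy is 13.7 kcal/mol in size, the median change of a difference 0.4 kcal/mol; eight in ten differences change by 0.7 kcal/mol or less; of 140 pairs with a lower member in electronic energy, that member is still the lower in free energy in 133, the other one in none, and the call is too close in 7; this pair is part of that count.

If a further pair from the class is to be judged, take the difference in free energy to be its value in electronic energy: within 0.7 kcal/mol of that value eight times out of ten; the ranking is kept in 133 of 140 ranked pairs; single reaction energies are shifted at least twice as much, 13.7 kcal/mol against 0.4 kcal/mol in the median; the 0.7 kcal/mol reflects how the differences scatter, not how accurate the harmonic treatment is.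

The rule, applied to this pair, misses by 0.2 kcal/mol, within the 0.7 kcal/mol allowed; the trifluoroacetyl member stays the lower member, in electronic energy and in free energy.

How often such an estimate holds was counted on some computed cases of the class; for further cases it may hold less often.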